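`Fc1ccc(C[C:5][F:2])cc1.CC[SiH3:1]`

Two bonds have to be made, C5-Si1 and C5-H1, and one has to be broken, Si1-H1, in the reaction `Fc1ccc(C[C:5][F:2])cc1.CC[SiH3:1]>>CC[SiH2:1][C@H:5](Cc1ccc(F)cc1)[F:2]`. As drawn, from left to right, this step is an insertion of a singlet carbene into the Si-H bond of a hydrosilane. Partner A is `[F:2][C:5]Cc1ccc(F)cc1`, which bears F2 and C5, and partner B is `CC[SiH3:1]`, which bears Si1 and H1.

As drawn, C5 starts with two neighbours: F2 and a methylene carbon joined to a fluorinated benzene ring. Si1 holds an ethyl group and three hydrogens, one of them H1. In the product, C5 has four neighbours, namely Si1, the former H1, F2 and that methylene carbon, while Si1 keeps its ethyl group and two hydrogens. H1 therefore has to travel from Si1 to C5, and the same carbon has to pick up silicon as well. Which partner gives electrons to the other? And how long are the three bonds at the saddle point?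

Start with the electrons. The frontier orbitals offer two routes, and the gap from the HOMO of partner B to the LUMO of partner A at B3LYP-D3(BJ)/def2-SVP, 6.0 eV, is smaller than the gap from the HOMO of partner A to the LUMO of partner B at B3LYP-D3(BJ)/def2-SVP, 7.4 eV. Charges are IAO charges and bond orders are Wiberg bond orders in the IAO basis, at B3LYP-D3(BJ)/def2-SVP. At the saddle point, partner B has given up 0.05 e of charge at the transition state, and partner A has taken up 0.05 e of charge at the transition state.

Now the geometry. The optimised structure has 2.50 Å for C5-Si1 and 1.98 Å for C5-H1 and 1.52 Å for Si1-H1 at the transition state. How do those lengths stand against the two ends of the path? The path starts from Si1-H1 at 1.50 Å at the reactant end of the path and finishes with C5-Si1 at 1.92 Å at the product end of the path and C5-H1 at 1.11 Å.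

How far has each bond come? C5-Si1 stands at 24% of its change in bond order at the transition state, C5-H1 stands at 15% of its change in bond order, and Si1-H1 stands at 16% of its change in bond order. At the transition state, Si1-H1 and C5-H1 are about equally far along. On average the three forming and breaking bonds stand at 18% of their change in bond order at the transition state, and the saddle point is early.

Which atoms are on the move as the structure crosses the saddle point? The structure has a single imaginary frequency of 143i cm-1. Of the stretching of the three forming and breaking bonds in the imaginary mode, C5-Si1 makes up 49%. Of the stretching of the three forming and breaking bonds in the imaginary mode, C5-H1 makes up 50%. Of the stretching of the three forming and breaking bonds in the imaginary mode, Si1-H1 makes up 1%.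

That leaves the energy: how high is the climb, and where does the step end? The level is ωB97M-V/def2-TZVP//B3LYP-D3(BJ)/def2-SVP in the gas phase, the energies are given in free energy (low modes after Grimme, 1 atm) and a barrier is counted from the complex of the two partners, unless something else is named. In the calculation, the step has a barrier that comes to 3.8 kcal/mol in free energy (low modes after Grimme, 1 atm) above the complex of the two partners at ωB97M-V/def2-TZVP//B3LYP-D3(BJ)/def2-SVP in the gas phase. The same calculation closes the step with a -70.5 kcal/mol reaction energy in free energy (low modes after Grimme, 1 atm) between the minima at the two ends of the path at ωB97M-V/def2-TZVP//B3LYP-D3(BJ)/def2-SVP in the gas phase.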